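`COC(=O)[c:6]1nc[cH:1][n:3][n:7]1.Br[C:9]#[CH:8]`

I start with the drawing. The first molecule is a six-membered ring with three nitrogens. C6 carries the ester group and is bonded to N7 and to a ring nitrogen that has no label. C1 carries a hydrogen and is bonded to N3. N3 and N7 are neighbours, and C1 and C6 stand opposite each other in the ring. The second molecule is an alkyne with two carbons: C9 carries the bromine, C8 carries a hydrogen.

I write the step out: `COC(=O)[c:6]1nc[cH:1][n:3][n:7]1.Br[C:9]#[CH:8]>>COC(=O)[c:6]1nc[cH:1][cH:8][c:9]1Br.[N:3]#[N:7]`. C6-C9 forms and C1-C8 forms. C6-N7 breaks and N3-C1 breaks. N3 and N7 leave as dinitrogen. The new ring has the ester group on C6 and the bromine on C9, and these two atoms are neighbours.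

Now the ground I stand on. The saddle point and the minima on both sides were optimised at B3LYP-D3(BJ)/def2-SVP. As drawn, from left to right, this step is a Diels-Alder reaction of a triazine or pyridazine with an alkyne in which dinitrogen leaves in the same kinetic step. From the saddle point the path followed at this level leads down to the aromatic ring and dinitrogen and passes the bicyclic adduct's geometry without stopping at a minimum.

Every other level here is a single point on those same geometries. What does each of them do to the barrier? How high is the barrier at each level? And what is the reaction energy at each?

Read every energy as electronic energy at B3LYP-D3(BJ)/def2-SVP in the gas phase unless the sentence names something else, and every barrier as measured from the separated molecules.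

I take the shifts before the barriers. I begin with the level that shares its basis set with the geometry's level. Going from B3LYP-D3(BJ)/def2-SVP to ωB97X-D/def2-SVP//B3LYP-D3(BJ)/def2-SVP, in electronic energy in the gas phase, raises the barrier, counted from the separated molecules, by 5.0 kcal/mol. Then I change the functional again, and the basis set as well. Going from B3LYP-D3(BJ)/def2-SVP to ωB97M-V/def2-TZVP//B3LYP-D3(BJ)/def2-SVP, in electronic energy in the gas phase, raises the barrier, counted from the separated molecules, by 4.6 kcal/mol.

Now the barriers themselves, in the same order. I begin at the geometry's own level, with a barrier above the separated molecules, in electronic energy at B3LYP-D3(BJ)/def2-SVP in the gas phase that comes to 19.1 kcal/mol. The second entry on my list is a barrier above the separated molecules, in electronic energy at ωB97X-D/def2-SVP//B3LYP-D3(BJ)/def2-SVP in the gas phase that comes to 24.1 kcal/mol. The third entry is a barrier above the separated molecules, in electronic energy at ωB97M-V/def2-TZVP//B3LYP-D3(BJ)/def2-SVP in the gas phase that comes to 23.7 kcal/mol.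

That leaves the two ends of the step. For the ring and the alkyne going to the new ring and dinitrogen, I note a reaction energy between the separate, relaxed molecules of the two sides, in electronic energy at B3LYP-D3(BJ)/def2-SVP in the gas phase that comes to -105.7 kcal/mol. Beside it I write a reaction energy between the separate, relaxed molecules of the two sides, in electronic energy at ωB97X-D/def2-SVP//B3LYP-D3(BJ)/def2-SVP in the gas phase that comes to -106.5 kcal/mol. My list closes with a reaction energy between the separate, relaxed molecules of the two sides, in electronic energy at ωB97M-V/def2-TZVP//B3LYP-D3(BJ)/def2-SVP in the gas phase that comes to -107.9 kcal/mol.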